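Bonds to track in `c1ccc([C:9]2=[N:5][C@H:3](c3ccccc3)[CH2:2]2)cc1>>c1ccc([C:9](/[N:5]=[CH:3]\c2ccccc2)=[CH2:2])cc1`. C2-C3 breaks. C2-C9 rises to a double bond, N5-C3 rises to a double bond, and C9-N5 drops to a single bond.

Reading the drawing: the reactant is a four-membered ring of C9, N5, C3 and C2, with one phenyl group on C9 and another on C3. The product is an open chain, with C2 as a methylene end on C9, then N5, then C3 with its phenyl group. C3 is a stereocentre on the left of the arrow and is one no longer on the right. The step drawn here, read from left to right, is a four-electron ring opening of a 1-azetine.

The saddle point and the minima on both sides were optimised at B3LYP-D3(BJ)/def2-SVP, and every other level here is a single point on those geometries. Open questions for later me: how high is the barrier at each level, what is the reaction energy at each, and how far does each barrier sit from the value at the geometry's own level?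

What follows is electronic energy at B3LYP-D3(BJ)/def2-SVP in the gas phase wherever nothing else is named, with each barrier counted from the reactant at its lowest located minimum. For the level that found the structures, the calculation gives a barrier in electronic energy above the reactant at its lowest located minimum at B3LYP-D3(BJ)/def2-SVP in the gas phase that comes to 34.9 kcal/mol.

Two of the other levels share one basis set. One of them gives a barrier in electronic energy above the reactant at its lowest located minimum at M06-2X/6-311+G(d,p)//B3LYP-D3(BJ)/def2-SVP in the gas phase that comes to 39.0 kcal/mol. The other one gives a barrier in electronic energy above the reactant at its lowest located minimum at ωB97X-D/6-311+G(d,p)//B3LYP-D3(BJ)/def2-SVP in the gas phase that comes to 40.6 kcal/mol.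

The remaining two levels share a different basis set. Here the calculation arrives at a barrier in electronic energy above the reactant at its lowest located minimum at PBE0-D3(BJ)/def2-TZVP//B3LYP-D3(BJ)/def2-SVP in the gas phase that comes to 37.6 kcal/mol. Its partner gives a barrier in electronic energy above the reactant at its lowest located minimum at ωB97M-V/def2-TZVP//B3LYP-D3(BJ)/def2-SVP in the gas phase that comes to 39.6 kcal/mol.

Now the reaction energies, in the same order of levels. The geometry's own level comes out with a -3.3 kcal/mol reaction energy in electronic energy between the separate, relaxed molecules of the two sides at B3LYP-D3(BJ)/def2-SVP in the gas phase. Next in line is a 0.6 kcal/mol reaction energy in electronic energy between the separate, relaxed molecules of the two sides at M06-2X/6-311+G(d,p)//B3LYP-D3(BJ)/def2-SVP in the gas phase. Its partner on that basis set gives a 2.4 kcal/mol reaction energy in electronic energy between the separate, relaxed molecules of the two sides at ωB97X-D/6-311+G(d,p)//B3LYP-D3(BJ)/def2-SVP in the gas phase. The other basis set brings a 1.7 kcal/mol reaction energy in electronic energy between the separate, relaxed molecules of the two sides at PBE0-D3(BJ)/def2-TZVP//B3LYP-D3(BJ)/def2-SVP in the gas phase. The last entry for these notes is a 1.8 kcal/mol reaction energy in electronic energy between the separate, relaxed molecules of the two sides at ωB97M-V/def2-TZVP//B3LYP-D3(BJ)/def2-SVP in the gas phase.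

Back to the saddle point, level by level against the geometry's own, to get each shift down as a number of its own. In electronic energy in the gas phase, the change from B3LYP-D3(BJ)/def2-SVP to M06-2X/6-311+G(d,p)//B3LYP-D3(BJ)/def2-SVP raises the barrier, counted from the reactant at its lowest located minimum, by 4.1 kcal/mol. Staying with that basis set, in electronic energy in the gas phase, the change from B3LYP-D3(BJ)/def2-SVP to ωB97X-D/6-311+G(d,p)//B3LYP-D3(BJ)/def2-SVP raises the barrier, counted from the reactant at its lowest located minimum, by 5.7 kcal/mol. On the other basis set, in electronic energy in the gas phase, the change from B3LYP-D3(BJ)/def2-SVP to PBE0-D3(BJ)/def2-TZVP//B3LYP-D3(BJ)/def2-SVP raises the barrier, counted from the reactant at its lowest located minimum, by 2.6 kcal/mol. And for the remaining level, in electronic energy in the gas phase, the change from B3LYP-D3(BJ)/def2-SVP to ωB97M-V/def2-TZVP//B3LYP-D3(BJ)/def2-SVP raises the barrier, counted from the reactant at its lowest located minimum, by 4.7 kcal/mol.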